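Notes on `CC(=O)[C:9]#[N+:8][O-:5].O=C/[CH:3]=[CH:7]/C(F)(F)F>>CC(=O)[C:9]1=[N:8][O:5][C@@H:7](C(F)(F)F)[C@@H:3]1C=O`.

Bonds to make: C9-C3 and O5-C7, both in the same step. Bonds to break outright: none as drawn. C9-N8 drops to a double bond, and C3-C7 drops to a single bond. N8-O5 is drawn single on both sides. Line count: two lines gone, two lines new. No hydrogen moves; C3 and C7 each keep their one.

Now the structures, one at a time. The nitrile oxide is `CC(=O)[C:9]#[N+:8][O-:5]`: C9 carries the acetyl group and is triple-bonded to N8, N8 bears the formal plus and O5 bears the formal minus. The alkene is `O=C/[CH:3]=[CH:7]/C(F)(F)F`: the formyl group sits on C3, the trifluoromethyl group sits on C7, and the two groups are drawn trans across the double bond.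

Which end goes to which? In the product `CC(=O)[C:9]1=[N:8][O:5][C@@H:7](C(F)(F)F)[C@@H:3]1C=O`, O5 is attached to C7, the carbon with the trifluoromethyl group, and C9 is attached to C3, the carbon with the formyl group. Walk the product ring: C9 to N8, N8 to O5, O5 to C7, C7 to C3, C3 back to C9. That makes a five-membered ring of three carbons, one nitrogen and one oxygen. Both formal charges are gone from the drawing: N8 is a neutral ring nitrogen with its double bond to C9, and O5 is a neutral ring oxygen with two single bonds.

The substituents stay where they were: acetyl on C9, formyl on C3, trifluoromethyl on C7. Both carbonyl groups are drawn the same on each side of the arrow. C3 and C7 are stereocentres in the product as drawn.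

At the saddle point, the reacting atoms form a ring of five atoms.

Each number in a solvent rests on single points at the gas-phase geometries, in electronic energy at B3LYP-D3(BJ)/def2-SVP, and is set against the gas phase; the barrier is counted from the complex of the two partners; up to 0.5 kcal/mol counts as about the same. The calculation gives a barrier of 11.5 kcal/mol in the gas phase. For acetonitrile, the conductor-like model lowers the barrier by 0.4 kcal/mol; SMD lowers it by 0.3 kcal/mol: both count as about the same as in the gas phase. For toluene, the conductor-like model lowers the barrier by 0.3 kcal/mol; SMD raises it by 0.3 kcal/mol: both count as about the same as in the gas phase. Acetonitrile and toluene leave the barrier about where the other does, 0.1 kcal/mol apart, both in the conductor-like model. Charges are IAO charges. As drawn, the labelled atoms are C9, N8 and O5 of the nitrile oxide and C3 and C7 of the alkene; at them C9-C3 and O5-C7 form, C9-N8 drops to a double bond, C3-C7 drops to a single bond, and N8-O5 is drawn single on both sides. Signs aside, the labelled atoms bear 0.22 e less charge at the transition state than at the reactant end of the path. In every 100 steps computed alike whose labelled atoms bear over 0.10 e less charge, signs aside, at the transition state, acetonitrile in the conductor-like model lowers the barrier in 31, raises it in 33 and leaves it about the same in 36: this step belongs to the 36 with about the same barrier; in SMD acetonitrile leaves this step's barrier about the same.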